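`[CH2:4]=[CH:3][CH:1]=[CH2:6].C1CC1[CH:2]=[O:8]>>C1CC1[C@@H:2]1[CH2:4][CH:3]=[CH:1][CH2:6][O:8]1`

`C/[CH:4]=[CH:3]/[CH:1]=[CH2:6].C1CC1[CH:2]=[O:8]>>C[C@@H:4]1[CH:3]=[CH:1][CH2:6][O:8][C@@H:2]1C1CC1`

The pair shown is made of two reactions of a single class: from left to right as drawn, a hetero-Diels-Alder reaction of a diene with a heterodienophile each time.

The left-hand side of both reactions holds the same aldehyde, cyclopropanecarbaldehyde, whose carbonyl carbon C2 carries the cyclopropyl group and is doubly bonded to O8. Its partner in each case is an open-chain diene, with double bonds C4-C3 and C1-C6 joined through the single bond C3-C1. The right-hand side of each reaction is one molecule, a six-membered ring made up of C2, C4, C3, C1, C6 and O8. Two bonds form: C4-C2 and C6-O8. C2-O8 drops to a single bond, and C4-C3 and C1-C6 each drop to a single bond as well. C3-C1 rises to a double bond. The one changed group stands on C4, an atom whose bonds change. In the hydrogen member, C4 is a methylene end of the diene on the left-hand side and a ring methylene bonded to C2 and C3 on the right-hand side. In the methyl member, a methyl group replaces one hydrogen on C4 on the left-hand side. On the right-hand side, that methyl group stands on the same atom, and C4 is a stereocentre beside C2.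

Which member has the lower, that is the more negative, reaction energy is said only for differences above 1.0 kcal/mol; the structures of reactants and products were optimised once, at B3LYP-D3(BJ)/def2-SVP, and their harmonic frequencies come from that level too; what is compared throughout is the reaction energy at B3LYP-D3(BJ)/def2-SVP in the gas phase; one definition serves both members: right-hand side less left-hand side, taken between the separate, relaxed molecules of the two sides; zero-point correction means adding, for each molecule, the energy that its harmonic vibrations keep at absolute zero.

In electronic energy, -22.6 kcal/mol is computed as the reaction energy of the hydrogen member, -20.1 kcal/mol as that of the methyl member: the hydrogen member is lower in reaction energy by 2.5 kcal/mol.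

The reaction energies in the zero-point-corrected energy are -17.4 kcal/mol (the hydrogen member) and -14.8 kcal/mol (the methyl member); the hydrogen member's reaction energy is the lower of the two, by 2.6 kcal/mol.

The methyl member's reaction energy less the hydrogen member's equals the energy of an exchange on paper, in which the methyl member's reaction runs forwards and the hydrogen member's backwards.

As the kind of energy changes, the hydrogen member's reaction energy shifts by +5.2 kcal/mol, the methyl member's by +5.3 kcal/mol; the difference reads +2.5 kcal/mol in electronic energy and +2.6 kcal/mol in the zero-point-corrected energy and so changes by 0.1 kcal/mol.

In this class, where 479 pairs of 470 reactions are counted, one reaction energy shifts by 5.2 kcal/mol and a pair's difference by 0.2 kcal/mol (median sizes); in eight pairs out of ten the difference changes by 0.4 kcal/mol at most; for the 337 pairs that can be ranked in electronic energy, the ranking in the zero-point-corrected energy is the same in 329, reversed in none and too close to call in 8; this pair was itself counted.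

On a further pair from this class, the difference in electronic energy serves as the estimate in the zero-point-corrected energy, to within 0.4 kcal/mol eight times out of ten; in 329 of the 337 ranked pairs the lower member stays the same; for a single reaction energy the median shift is 5.2 kcal/mol, two times the difference's 0.2 kcal/mol or more; whether the harmonic treatment is right in itself, these counts do not say.

The rule, applied to this pair, misses by 0.1 kcal/mol, within the 0.4 kcal/mol allowed; the ranking is the same both times: the hydrogen member lies lower in electronic energy and in the zero-point-corrected energy.

How often such an estimate holds was counted on some computed cases of the class; for further cases it may hold less often.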